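`C[B:2](C)[C@H:9]1[CH:3]=[CH:5][CH:1]=[C:4]1Br>>C[B:2](C)[C@@H:3]1[CH:9]=[C:4](Br)[CH:1]=[CH:5]1`

`COC[C:4]1=[CH:1][CH:5]=[CH:3][C@H:9]1[B:2](C)C>>COC[C:4]1=[CH:9][C@H:3]([B:2](C)C)[CH:5]=[CH:1]1`

Taken from left to right as drawn, the one reaction is a [1,5]-sigmatropic shift of a boryl group around a cyclopentadiene ring and so is the other.

The bromo member carries a bromine atom on C4 and the methoxymethyl member carries a methoxymethyl group there, bound to the ring through its methylene carbon; that is the one change between the two structures. On the left-hand side of each reaction stands a cyclopentadiene whose five ring atoms are C9, C3, C5, C1 and C4, with a dimethylboryl group on C9, a ring carbon that also bears a hydrogen. On the right-hand side stands an isomer with the dimethylboryl group on C3, which is now the ring carbon bearing boron and a hydrogen. In both reactions the right-hand side has the new bond B2-C3, and B2-C9 is lost. C9-C4 rises to a double bond, and C5-C1 rises to a double bond. C3-C5 drops to a single bond, and C1-C4 drops to a single bond. The changed group stands on C4 on both sides, an atom of C9-C4 and of C1-C4. On the left-hand side C4 is next to C9, the carbon bearing boron. On the right-hand side C9 stands between C4 and C3, the carbon bearing boron.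

Neither the kind of energy nor the medium changes: each number is an electronic reaction energy in the gas phase; either member's reaction energy is a difference between the reactant and the product, each at its lowest located minimum: right-hand side less left-hand side; the four numbers rest on the structures optimised at B3LYP-D3(BJ)/def2-SVP; a difference of 1.0 kcal/mol or less is too close to call; above that, the lower reaction energy is the more negative or less positive one.

The bromo member has a reaction energy of 1.3 kcal/mol at B3LYP-D3(BJ)/def2-SVP, the methoxymethyl member one of 3.3 kcal/mol: a difference of 2.0 kcal/mol, and the bromo member lies lower.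

At B3LYP-D3(BJ)/def2-TZVP the bromo member shows a reaction energy of 1.1 kcal/mol, the methoxymethyl member one of 2.1 kcal/mol; the two differ by 1.0 kcal/mol: too close to call.

Run the methoxymethyl member's reaction forwards and the bromo member's backwards, on paper: the energy of that exchange is the methoxymethyl member's reaction energy less the bromo member's.

Putting B3LYP-D3(BJ)/def2-TZVP in place of B3LYP-D3(BJ)/def2-SVP shifts the bromo member's reaction energy by -0.2 kcal/mol and the methoxymethyl member's by -1.2 kcal/mol; the difference reads +2.0 kcal/mol at B3LYP-D3(BJ)/def2-SVP and +1.0 kcal/mol at B3LYP-D3(BJ)/def2-TZVP and so changes by 1.0 kcal/mol.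

For 71 pairs from 53 reactions of the class, this change of level shifts a reaction energy by 0.3 kcal/mol and the difference within a pair by 0.2 kcal/mol, median sizes; in eight pairs out of ten the difference changes by at most 0.6 kcal/mol; a lower member is named at B3LYP-D3(BJ)/def2-SVP in 49 pairs; at B3LYP-D3(BJ)/def2-TZVP that member stays lower in 46, gives way in none, and the call is too close in 3; this pair was itself counted.

Given a further pair from this class, the difference at B3LYP-D3(BJ)/def2-SVP is kept as the estimate at B3LYP-D3(BJ)/def2-TZVP, with 0.6 kcal/mol either way covering eight cases out of ten; the lower member stays the lower in 46 of 49 pairs that can be ranked; one reaction energy alone shifts by 0.3 kcal/mol in the median, more than the 0.2 kcal/mol of a difference but short of double; agreement between the two settings is counted; the accuracy of either level is a separate matter.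

Carried over unchanged, this pair's difference would be off by 1.0 kcal/mol, outside the 0.6 kcal/mol allowed; the ranking that can be given at B3LYP-D3(BJ)/def2-SVP, with the bromo member lower, is too close to call at B3LYP-D3(BJ)/def2-TZVP.

How often such an estimate holds was counted on some computed cases of the class; for further cases it may hold less often.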